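`C/[CH:7]=[CH:2]/[CH2:6][CH2:5]/[CH:8]=[CH:1]/C(N)=O>>C[C@@H:7]([CH:2]=[CH2:6])[C@@H:1](C(N)=O)[CH:8]=[CH2:5]`

`C/[CH:7]=[CH:2]/[CH2:6][CH2:5]/[CH:8]=[CH:1]/C1CC1>>C[C@H:7]([CH:2]=[CH2:6])[C@H:1](C1CC1)[CH:8]=[CH2:5]`

The pair shown is made of two reactions of a single class: each time, from left to right as drawn, a Cope rearrangement.

Both members share one framework of six labelled carbons. On the left-hand side of each stands a single molecule, in which the carbons run in the open-chain row C7, C2, C6, C5, C8, C1, with a methyl group on C7 at one end of the row and C6 and C5 as its two methylene carbons. On the right-hand side of each stands a single branched molecule, in which C7 and C1 are directly bonded and the row of the left-hand side is gone: C7 carries the vinyl unit C2-C6, and C1 carries the vinyl unit C8-C5. The new bond is C7-C1, and C6-C5 is lost. C2-C6 rises to a double bond, and C5-C8 rises to a double bond. C7-C2 drops to a single bond, and C8-C1 drops to a single bond. The one group changed is the substituent on C1: a carbamoyl group in the carbamoyl member, a cyclopropyl group in the cyclopropyl member. On each side it stands directly on an atom whose bonds change: on the left-hand side on C1, bonded to C8, and on the right-hand side on C1, bonded to C8 and C7.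

A reaction energy is, for both members, the difference between the reactant and the product, each at its lowest located minimum, left-hand side subtracted from right-hand side; the reaction energies compared are electronic ones, from the single level B3LYP-D3(BJ)/def2-SVP; reaction energies are ranked with their signs, the more negative being the lower, and not ranked at 1.0 kcal/mol or less apart; structures are not part of the comparison: reactants and products are the gas-phase ones in both media.

The reaction energies in the gas phase are 4.8 kcal/mol (the carbamoyl member) and 5.2 kcal/mol (the cyclopropyl member): a difference of 0.4 kcal/mol, too close to call.

In a conductor-like polarizable continuum model of acetonitrile the reaction energy of the carbamoyl member is 6.6 kcal/mol and that of the cyclopropyl member 5.4 kcal/mol; the two differ by 1.2 kcal/mol, with the cyclopropyl member the lower.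

The cyclopropyl member's reaction energy less the carbamoyl member's equals the energy of an exchange on paper, in which the cyclopropyl member's reaction runs forwards and the carbamoyl member's backwards.

The step from the gas phase to the conductor-like model of acetonitrile changes the reaction energy of the carbamoyl member by +1.8 kcal/mol and that of the cyclopropyl member by +0.2 kcal/mol; the difference was +0.4 kcal/mol and becomes -1.2 kcal/mol: a change of 1.6 kcal/mol.

For this class the count runs over 218 pairs, which draw on 172 reactions: a pair's difference changes by a median of 0.3 kcal/mol, against 0.3 kcal/mol for a reaction energy alone, both as sizes; in eight pairs out of ten the change is 0.7 kcal/mol or less; for the 157 pairs that can be ranked in the gas phase, the ranking in the conductor-like model of acetonitrile is the same in 147, reversed in none and too close to call in 10; this pair is one of the pairs counted for the class.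

For a pair of the class that was not counted, carry the difference in the gas phase over unchanged; eight times out of ten the difference in the conductor-like model of acetonitrile lies within 0.7 kcal/mol of that; the ranking is kept in 147 of 157 ranked pairs; here the difference is no steadier than a single reaction energy, whose median shift is 0.3 kcal/mol against 0.3 kcal/mol; the accuracy of the continuum model is not what these counts test.

The rule, applied to this pair, misses by 1.6 kcal/mol, outside the 0.7 kcal/mol allowed; in the gas phase no lower member can be named, while in the conductor-like model of acetonitrile the cyclopropyl member lies lower.

How often such an estimate holds was counted on some computed cases of the class; for further cases it may hold less often.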